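Notes on the four ring closures, for later use. What all four paths share: the same two molecules, `CC[CH:9]=[N+:6]=[N-:7]` and `C[C:8]([N+](=O)[O-])=[CH2:4]`, and the same kind of product, a five-membered ring made of C9, N6, N7, C8 and C4. In the molecule with the two nitrogens, C9 carries the ethyl group and N7 is the terminal nitrogen. In the other molecule, C8 carries the methyl and the nitro group, and C4 is the methylene end of the double bond. Whatever the path, C9 and N7 each take one new partner from the pair C4 and C8, C9-N6 drops to a single bond, and C4-C8 drops to a single bond. At each transition state the reacting atoms form a ring of five atoms.

The fork has two levels. One is which atoms get joined. Path 2 and path 1 join C9 to C4 and N7 to C8: C9-C4 and N7-C8 form, and the nitro-bearing carbon ends up bonded to N7. Path 3 and path 4 join them the other way round: C9-C8 and N7-C4 form, and the nitro-bearing carbon ends up bonded to C9. The other level keeps the bonds and goes by the configuration at C9. Path 2 gives `CC[C@H]1C[C@@](C)([N+](=O)[O-])N=N1` and path 1 gives `CC[C@@H]1C[C@@](C)([N+](=O)[O-])N=N1`. Path 3 gives `CC[C@H]1N=NC[C@]1(C)[N+](=O)[O-]` and path 4 gives `CC[C@@H]1N=NC[C@]1(C)[N+](=O)[O-]`.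

Open questions, then. How far has each new bond come at each transition state? How high is each barrier? Do the barriers separate by the atoms joined, or by the configuration at C9? And what do the reaction energies do alongside?

A note for the progress figures: the bond orders are of Wiberg's kind, in the IAO basis, at B3LYP-D3(BJ)/def2-SVP.

Start with the closure that joins C9 to C4 on path 2. The calculation finds lengths of 2.16 Å for C9-C4 and 2.47 Å for N7-C8 at the transition state of path 2. C9-C4 has made 38% of its change in bond order, and N7-C8 has made 18% of its change in bond order.

Path 1 makes the same two bonds, with C9 in the opposite configuration. The optimised structure has lengths of 2.17 Å for C9-C4 and 2.48 Å for N7-C8 at the transition state of path 1. C9-C4 has made 37% of its change in bond order, and N7-C8 has made 19% of its change in bond order.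

Path 3 swaps the partners, with C9-C8 and N7-C4 as the new bonds. Here the saddle point comes with lengths of 2.31 Å for C9-C8 and 2.12 Å for N7-C4 at the transition state of path 3. C9-C8 has made 31% of its change in bond order, and N7-C4 has made 37% of its change in bond order.

Path 4 makes those two bonds as well, with C9 in the opposite configuration. The computed structure has lengths of 2.31 Å for C9-C8 and 2.12 Å for N7-C4 at the transition state of path 4. C9-C8 has made 31% of its change in bond order, and N7-C4 has made 37% of its change in bond order.

Now the heights. Unless something else is named, an energy here is an electronic energy at ωB97M-V/def2-TZVP on geometries from B3LYP-D3(BJ)/def2-SVP in the gas phase, and a barrier is counted from the separated molecules.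

Back to the question of how high each barrier is: in rising order of the barrier in electronic energy above the separated molecules at ωB97M-V/def2-TZVP//B3LYP-D3(BJ)/def2-SVP in the gas phase: path 2, 5.5 kcal/mol, and path 1, 6.3 kcal/mol, about the same; path 4, 8.7 kcal/mol, and path 3, 9.5 kcal/mol, about the same.

Take the pair that shares C9-C4 and N7-C8: the barrier in electronic energy above the separated molecules at ωB97M-V/def2-TZVP//B3LYP-D3(BJ)/def2-SVP in the gas phase of path 2 and that of path 1 lie 0.8 kcal/mol apart, which counts as about the same. Path 2 and path 1 lie too close to name a winner.

Across the two ways of joining the atoms, the barrier in electronic energy above the separated molecules at ωB97M-V/def2-TZVP//B3LYP-D3(BJ)/def2-SVP in the gas phase of path 2 lies 4.0 kcal/mol below that of path 3. Path 4 set against path 2 gives this: the barrier in electronic energy above the separated molecules at ωB97M-V/def2-TZVP//B3LYP-D3(BJ)/def2-SVP in the gas phase of path 4 lies 3.2 kcal/mol above that of path 2.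

Back at the saddle points, which new bond is further along on path 2 and on path 1? C9-C4 is further along than N7-C8 at the transition state of path 2, and at the transition state of path 1, N7-C8 is less advanced than C9-C4. As for the position along the path, the transition state is early in all four paths.

The four products still need a look. Next comes a reaction energy on path 2 of -41.7 kcal/mol in electronic energy between the separate, relaxed molecules of the two sides at ωB97M-V/def2-TZVP//B3LYP-D3(BJ)/def2-SVP in the gas phase. Then comes a reaction energy on path 3 of -40.6 kcal/mol in electronic energy between the separate, relaxed molecules of the two sides at ωB97M-V/def2-TZVP//B3LYP-D3(BJ)/def2-SVP in the gas phase. Beside these stands a reaction energy on path 4 of -40.8 kcal/mol in electronic energy between the separate, relaxed molecules of the two sides at ωB97M-V/def2-TZVP//B3LYP-D3(BJ)/def2-SVP in the gas phase. The set closes with a reaction energy on path 1 of -42.1 kcal/mol in electronic energy between the separate, relaxed molecules of the two sides at ωB97M-V/def2-TZVP//B3LYP-D3(BJ)/def2-SVP in the gas phase.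

Does the reaction energy go along with the barrier here?

Among the four paths, in every pair that differs in both, the lower barrier in electronic energy above the separated molecules at ωB97M-V/def2-TZVP//B3LYP-D3(BJ)/def2-SVP in the gas phase goes with the lower reaction energy between the separate, relaxed molecules of the two sides; in one further pair the barrier differs though the reaction energy does not.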